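One bond forms and one breaks in the step `Clc1ccccc1S[C:9]([O:6][CH2:7][CH:8]=[CH2:2])=[S:4]>>Clc1ccccc1S[C:9](=[O:6])[S:4][CH2:2][CH:8]=[CH2:7]`: S4-C2 forms and O6-C7 breaks. The reactant is an allyl xanthate. Its central carbon, C9, bears three heteroatoms: O6, the thione sulfur S4, and a second sulfur that links it to a benzene ring. That ring carries a chlorine on the carbon next to the one bonded to sulfur. O6 bears the allyl chain, which has no further group: the methylene carbon C7, the methine carbon C8 and the terminal methylene carbon C2, with a double bond between C8 and C2. As the chain moves across from oxygen to sulfur, C9-O6 rises to a double bond and S4-C9 drops to a single bond; at the other end of the chain, C7-C8 rises to a double bond and C8-C2 drops to a single bond. The reacting atoms make up a ring of six atoms at the transition state, in the boat shape. In the product, C9 is a carbonyl carbon bonded to two sulfur atoms, S4 bears the allyl chain through C2, and C7 is the terminal methylene carbon. We have computed 33 reactions of this reaction's class ourselves and counted them into a card (a summary in numbers, counted over reactions of one class); as drawn, each of them is a [3,3] rearrangement of an O-allylic thiono compound to the S-allylic thiolo compound, drawn as one step; these reactions all start from an O-allyl xanthate whose allyl part bears no group; for each the path counted is the one that passes through a boat-shaped saddle point. A barrier counts from the minimum at the reactant end of the path; all energies are electronic, at ωB97M-V/def2-TZVP//B3LYP-D3(BJ)/def2-SVP in the gas phase. With 30.0 kcal/mol as their median, eight of ten of the card's barriers fall between 27.8 kcal/mol and 31.2 kcal/mol. On its own members, one left out at a time, the card's estimate errs by 1.2 kcal/mol on the mean and stays within two kcal/mol for 85% of them. The estimate for this reaction is 30.0 kcal/mol: the median of the members beside it. For this reaction the calculation gives a barrier of 28.7 kcal/mol. This barrier lies inside the span in which eight of ten of the card's barriers lie. The estimate is 1.3 kcal/mol too high; this miss is about as large as the card's mean error, 1.2 kcal/mol. At the saddle point, eight of ten of the card's reactions show S4-C2 at 2.58 Å to 2.69 Å; estimate 2.60 Å, calculation 2.65 Å; eight of ten of the card's reactions show O6-C7 at 1.90 Å to 1.93 Å; estimate 1.91 Å, calculation 1.89 Å.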